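`[CH2:7]=[S+:9][O-:8].CCC(=O)/[CH:1]=[CH:5]\C>>CCC(=O)[C@@H:1]1[O:8][S:9][CH2:7][C@@H:5]1C`

`[CH2:7]=[S+:9][O-:8].C/[CH:5]=[CH:1]\C=O>>C[C@@H:5]1[CH2:7][S:9][O:8][C@@H:1]1C=O`

Each of the two reactions drawn here, read from left to right, is a 1,3-dipolar cycloaddition of a sulfine (a thiocarbonyl oxide) to an alkene.

Same in both the propanoyl member and the formyl member: the dipole is the sulfine, with a methylene end C7 on a central sulfur S9 that carries the oxygen O8, a formal plus on S9 and a formal minus on O8. Same too: the alkene carbons C1 and C5, with a methyl group on C5 and an acyl group on C1, drawn cis across the double bond. Two bonds form, C7-C5 and O8-C1, so the methylene end of the dipole joins the methyl-bearing carbon and the oxygen end joins the acyl-bearing carbon. No pair of atoms comes apart in the drawing. C7-S9 drops to a single bond, and C5-C1 drops to a single bond.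

The one change is the group on C1: propanoyl in the propanoyl member, formyl in the formyl member. Both are attached through their carbonyl carbon, which bears an ethyl group in propanoyl and a hydrogen in formyl. This group sits directly on C1, an atom that gains a bond, and its carbonyl stays intact as drawn. Each product is an uncharged saturated ring of five atoms, running C1, O8, S9, C7, C5, with the methyl group on C5 and the propanoyl or formyl group on C1.

Each structure is optimised at B3LYP-D3(BJ)/def2-SVP, and the harmonic frequencies are computed on it at the same level; two barriers that lie 1.0 kcal/mol or less apart count as too close to call; every barrier below is computed at B3LYP-D3(BJ)/def2-SVP in the gas phase; the two barriers have one kind of zero: the separated molecules; the zero-point-corrected energy is the electronic energy plus the zero-point energy of the harmonic vibrations.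

The barriers in electronic energy are 7.0 kcal/mol for the propanoyl member and 8.2 kcal/mol for the formyl member, a gap of 1.2 kcal/mol with the propanoyl member as the lower.

For the propanoyl member the barrier in the zero-point-corrected energy is 8.9 kcal/mol, for the formyl member it is 10.2 kcal/mol: the two lie 1.3 kcal/mol apart, and the propanoyl member has the lower barrier.

The change from electronic energy to the zero-point-corrected energy moves the propanoyl member's barrier by +1.9 kcal/mol and the formyl member's by +2.0 kcal/mol; the formyl member's barrier less the propanoyl member's makes a gap of +1.2 kcal/mol before the change and of +1.3 kcal/mol after, a move of 0.1 kcal/mol.

Taking the counted pairs of the class together, 436 pairs of 356 reactions, barriers move by 1.5 kcal/mol in the median, gaps by 0.1 kcal/mol, each taken without its sign; in eight of ten pairs the gap moves by 0.3 kcal/mol at most; of the 297 pairs whose gap is called in electronic energy, the order is kept in the zero-point-corrected energy by 288, turned round by none and too close to call for 9; the count holds this pair too.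

If a further pair of this class is in question, the gap in the zero-point-corrected energy is estimated as the gap in electronic energy, plus or minus 0.3 kcal/mol in eight cases of ten; a barrier by itself moves by 1.5 kcal/mol in the median, at least twice as far as a gap (0.1 kcal/mol); what is counted is how the change of the kind of energy carries through a pair, not the error of the harmonic treatment.

This pair's gap moves by 0.1 kcal/mol, within the 0.3 kcal/mol that eight of ten keep; the order of the two holds, with the propanoyl member the lower in electronic energy as in the zero-point-corrected energy.

How often such an estimate holds was counted on some computed cases of the class; for further cases it may hold less often.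

The def2-SVP basis is too small for the bonds of oxidised sulfur. Outside that comparison, on the same geometries, the more reliable ωB97M-V/def2-TZVP gives electronic barriers of 18.6 kcal/mol for the propanoyl member and 19.5 kcal/mol for the formyl member.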